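In `CC(=O)[N-:4]/[N+:1](C)=[N:7]/C.C/[CH:8]=[CH:5]/C>>CC(=O)[N:4]1[N:1](C)[N:7](C)[C@H:8](C)[C@H:5]1C`, the bonds that have to form are N7-C8 and N4-C5, and no bond breaks.

The step drawn here, read from left to right, is a 1,3-dipolar cycloaddition of an azimine to an alkene.

What does the left side hold? The azimine is an open chain of three nitrogens. N4 at one end carries an acetyl group and a formal negative charge. N1 in the middle carries a methyl group and a formal positive charge. N7 at the other end carries a methyl group and is double-bonded to N1. The alkene has C8 double-bonded to C5, with a methyl group and a hydrogen on each of the two carbons, and it is drawn trans.

What stands on the right? The product is a single molecule, a five-membered ring of three nitrogens and two carbons, with only single bonds in the ring. It carries no formal charge.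

What has changed at the reacting atoms? N7-N1 drops to a single bond, and C8-C5 drops to a single bond. N4 is bonded to N1, C5 and the acetyl carbon. C8 and C5 are stereocentres in the product, and their two methyl groups are drawn trans across the ring.

All energies are electronic energies in the gas phase; a reaction energy is the difference between the separate, relaxed molecules of the two sides; one set of geometries, optimised at B3LYP-D3(BJ)/def2-SVP, serves both levels.

This step's reaction energy reads -44.0 kcal/mol at M06-2X/def2-TZVP and -46.1 kcal/mol at ωB97M-V/def2-TZVP; that is a shift of -2.1 kcal/mol.

Within the class, over 232 counted steps, the same change of level shifts the reaction energy by -2.1 kcal/mol in the median, by -2.6 kcal/mol to -1.2 kcal/mol in eight of ten; this step is among those counted and lies inside that span.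

Given a further step of the class, take 2.1 kcal/mol off the value at M06-2X/def2-TZVP, and the result estimates that step's reaction energy at ωB97M-V/def2-TZVP, allowing 0.9 kcal/mol, that span's farthest reach from its median; the margin is on the shift between the two levels alone, not on how accurate either level is.

Worked on this step, -44.0 kcal/mol less 2.1 kcal/mol makes -46.1 kcal/mol: the value at ωB97M-V/def2-TZVP, to the tenth.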